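Let us start at the board with what is drawn: `COC(=O)[C:9]1=[CH:4]C[CH:3]=[CH:5]1.COC(=O)C[CH:7]=[O:6]>>COC(=O)C[C@@H:7]1[C@@H:3]2C[C@@H:4]([C:9](C(=O)OC)=[CH:5]2)[O:6]1`. On the five-membered ring, C9 carries an ester group and stands next to C4, while C3 and C5 carry hydrogen, and a methylene links C3 to C4. On the other molecule, C7 is the aldehyde carbon, double-bonded to O6, and a methylene on C7 carries a second ester group. As drawn, from left to right, this step is a hetero-Diels-Alder reaction of a diene with a heterodienophile. We see that C3-C7 forms and C4-O6 forms. C5-C9 rises to a double bond. C3-C5 drops to a single bond, C9-C4 drops to a single bond, and C7-O6 drops to a single bond. We follow the exo path, whose reacting atoms form a ring of six atoms.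

From these structures one would expect a reluctant dienophile in the carbonyl group, with a strong and polar pi bond. The forecaster reasoned that the ester next to the aldehyde should make C7 more electrophilic, but that the ester on C9 should work against that match. The forecaster judged this ring an intrinsically fast diene. It expected a barrier clearly above that of an ordinary carbon dienophile with this diene. The forecaster reasoned that the new sigma bonds should pay less than in an all-carbon cycloaddition. It expected some cost from lost conjugation at one diene terminus, but that premise is mistaken: the ester sits on the inner carbon C9 and stays conjugated with the new C5-C9 double bond. The forecaster expected a downhill reaction overall.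

Before any energy, we fix a convention: unless something else is named, an energy here is an electronic energy at ωB97M-V/def2-TZVP on geometries from B3LYP-D3(BJ)/def2-SVP in the gas phase and a barrier is counted from the separated molecules. The saddle point stands at a barrier that comes to 20.6 kcal/mol above the separated molecules, in electronic energy at ωB97M-V/def2-TZVP//B3LYP-D3(BJ)/def2-SVP in the gas phase. The blind forecast of 27.0 kcal/mol for the barrier in electronic energy above the separated molecules at ωB97M-V/def2-TZVP//B3LYP-D3(BJ)/def2-SVP in the gas phase turned out 6.4 kcal/mol too high.

Now, where do we start the count? The two partners also form a complex, and that starting point gives a barrier that comes to 28.3 kcal/mol above the complex of the two partners, in electronic energy at ωB97M-V/def2-TZVP//B3LYP-D3(BJ)/def2-SVP in the gas phase. How far apart do the two zeros lie? Counted from the complex of the two partners the barrier in electronic energy at B3LYP-D3(BJ)/def2-SVP in the gas phase is 11.0 kcal/mol higher than counted from the separated molecules. One caution: in a basis of this size each partner borrows the other's basis functions once the two are close, which lowers the complex and the transition state by a few kcal/mol against the separated molecules (basis-set superposition).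

We keep the geometries and change the functional and the basis. On the geometries optimised at B3LYP-D3(BJ)/def2-SVP, the saddle point's and those of the minima on both sides, the barrier in electronic energy above the separated molecules in the gas phase comes to 16.2 kcal/mol at B3LYP-D3(BJ)/def2-SVP, 20.5 kcal/mol at M06-2X/6-311+G(d,p), 17.3 kcal/mol at PBE0-D3(BJ)/def2-TZVP, 21.9 kcal/mol at ωB97X-D/6-311+G(d,p) and 20.6 kcal/mol at ωB97M-V/def2-TZVP. We take the shifts one at a time. Set against B3LYP-D3(BJ)/def2-SVP, M06-2X/6-311+G(d,p)//B3LYP-D3(BJ)/def2-SVP raises the barrier, counted from the separated molecules, by 4.3 kcal/mol; both barriers are in electronic energy in the gas phase. Then, set against B3LYP-D3(BJ)/def2-SVP, PBE0-D3(BJ)/def2-TZVP//B3LYP-D3(BJ)/def2-SVP raises the barrier, counted from the separated molecules, by 1.1 kcal/mol; both barriers are in electronic energy in the gas phase. Beside these, set against B3LYP-D3(BJ)/def2-SVP, ωB97X-D/6-311+G(d,p)//B3LYP-D3(BJ)/def2-SVP raises the barrier, counted from the separated molecules, by 5.7 kcal/mol; both barriers are in electronic energy in the gas phase.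

Now we place the same saddle point in a continuum. Going from the gas phase to a conductor-like polarizable continuum model of acetonitrile at B3LYP-D3(BJ)/def2-SVP, in electronic energy, raises the barrier, counted from the separated molecules, by 1.6 kcal/mol. With the other model, going from the gas phase to the SMD (solvation model based on density) continuum model of acetonitrile at B3LYP-D3(BJ)/def2-SVP, in electronic energy, raises the barrier, counted from the separated molecules, by 2.3 kcal/mol. Going from the gas phase to a conductor-like polarizable continuum model of toluene at B3LYP-D3(BJ)/def2-SVP, in electronic energy, moves the barrier, counted from the separated molecules, by 0.9 kcal/mol: the two values count as about the same. Then, going from the gas phase to the SMD (solvation model based on density) continuum model of toluene at B3LYP-D3(BJ)/def2-SVP, in electronic energy, raises the barrier, counted from the separated molecules, by 1.9 kcal/mol.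

Where does the step lead? It ends at a reaction energy that comes to -14.2 kcal/mol between the separate, relaxed molecules of the two sides, in electronic energy at ωB97M-V/def2-TZVP//B3LYP-D3(BJ)/def2-SVP in the gas phase. The blind forecast of -14.0 kcal/mol for the reaction energy in electronic energy between the separate, relaxed molecules of the two sides at ωB97M-V/def2-TZVP//B3LYP-D3(BJ)/def2-SVP in the gas phase turned out 0.2 kcal/mol too high, which counts as a hit. The path spans a reaction energy that comes to -3.6 kcal/mol between the minima at the two ends of the path, in electronic energy at ωB97M-V/def2-TZVP//B3LYP-D3(BJ)/def2-SVP in the gas phase. We also note a reaction energy that comes to 1.2 kcal/mol between the minima at the two ends of the path, in electronic energy at B3LYP-D3(BJ)/def2-SVP in the gas phase.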